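Here is what the forecaster saw, and its first thought went to the lactone bridge across the bicycle: `CC(=O)[C:2]1=[CH:9][C@H:3]2[C:6](=O)[O:4][C@@H:8]1[C:11](C(F)(F)F)=[CH:1]2>>O=[C:6]=[O:4].CC(=O)[c:2]1[cH:8][c:11](C(F)(F)F)[cH:1][cH:3][cH:9]1`. As drawn, from left to right, this step is a retro-Diels-Alder loss of carbon dioxide from the bicyclic adduct of a 2-pyrone and an alkyne.

Read the labels with me. C3 and C8 are the two bridgeheads. C6 carries the carbonyl oxygen and is bonded to C3 and to O4, and O4 is bonded to C8, so a bridge of two atoms spans the bridgeheads. Which bonds must go? C3-C6 and C8-O4 break, and the bridge leaves as one molecule of carbon dioxide. Now look at the carbons that stay behind. C2 bears the acetyl group and C11 bears the trifluoromethyl group. C9-C2 and C1-C11 are the two double bonds drawn in the reactant. C3, C1, C11, C8, C2 and C9 stay joined in a ring, and the product draws that ring as a benzene ring.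

What did the forecaster make of all this? The forecaster reasoned that carbon dioxide would be a very stable fragment to lose and that forming the new ring would release a great deal of energy. It expected an early transition state on those grounds, with both breaking bonds stretched only in part.

And the two distances, where would they come from? The forecaster reasoned that the acetyl group on C2 would accept the negative charge building as C3-C6 loosened, and that the trifluoromethyl group on C11 would discourage positive charge at C8. From these two groups the forecaster inferred a distance for C3-C6 and another for C8-O4.

What about the height of the climb? The forecaster reasoned that the new ring would already be partly felt at the transition state, and that this would ease the climb. The forecaster concluded with one figure for the barrier in electronic energy.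

Now you can turn to the calculation. The saddle point on the path has a single imaginary frequency of 617i cm-1. Look at what moves in that mode: C3-C6 makes up 49% of the stretching of the two breaking bonds in the imaginary mode, and C8-O4 makes up 51% of the stretching of the two breaking bonds in the imaginary mode.

Where do the two distances stand? Take the carbon-carbon bond of the bridge: the optimised structure opens with a C3-C6 distance of 1.56 Å at the reactant end of the path, and the saddle point brings a C3-C6 distance of 1.80 Å at the transition state. The forecast of 2.30 Å for C3-C6 came out 0.50 Å too long.

Now take the carbon-oxygen bond of the bridge. The path opens with a C8-O4 distance of 1.46 Å at the reactant end of the path, and the saddle point brings a C8-O4 distance of 1.88 Å at the transition state. The forecast of 2.00 Å for C8-O4 came out 0.12 Å too long, which counts as a hit.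

Distances are one measure, and bond orders are another. Bond orders are Wiberg bond orders in the IAO basis and charges are IAO charges, at B3LYP-D3(BJ)/def2-SVP. Start with the two bonds of the bridge: the bond order of C8-O4 at the transition state, 0.48, is smaller than that of C3-C6, 0.59. Inside the bridge itself, the saddle point has an O4-C6 bond order of 1.41 at the transition state.

What of the ring? The two bonds drawn double in the reactant stand at a C1-C11 bond order of 1.67 and a C9-C2 bond order of 1.60. Around C3 you find a C3-C1 bond order of 1.11 and a C3-C9 bond order of 1.14. Around C8 you find a C11-C8 bond order of 1.13 and a C8-C2 bond order of 1.15.

So how far along is the saddle point? C3-C6 has covered 33% of the way to its product bond order, and C8-O4 has covered 47% of the way to its product bond order. As a single figure, the two breaking bonds have made 40% of their change in bond order on average. The blind forecast that the transition state would be early does not hold: this is a central transition state. Along the path the bonds change in one stage.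

One question remains: how high is the climb, and what lies beyond it? The level is ωB97M-V/def2-TZVP//B3LYP-D3(BJ)/def2-SVP in the gas phase and the energies are given in electronic energy, unless something else is named; a barrier is counted from the reactant at its lowest located minimum. The step as a whole comes with a reaction energy of -43.6 kcal/mol in electronic energy between the separate, relaxed molecules of the two sides at ωB97M-V/def2-TZVP//B3LYP-D3(BJ)/def2-SVP in the gas phase. The climb to the saddle point comes out as a 20.8 kcal/mol barrier in electronic energy above the reactant at its lowest located minimum at ωB97M-V/def2-TZVP//B3LYP-D3(BJ)/def2-SVP in the gas phase. The blind forecast of 26.0 kcal/mol for the barrier in electronic energy above the reactant at its lowest located minimum at ωB97M-V/def2-TZVP//B3LYP-D3(BJ)/def2-SVP in the gas phase came out 5.2 kcal/mol too high.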